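The two reactants are `[CH:7]#[N+:9][NH-:4]` and `COC(OC)[CH:5]=[CH2:3]`. In the three-atom partner, C7 is a terminal carbon that carries one hydrogen and is drawn with a triple bond to N9. N9 bears the formal positive charge, and its other neighbour N4 carries one hydrogen and the formal negative charge. In the alkene, C3 is an unsubstituted methylene end, while C5 carries one hydrogen and the carbon that holds two methoxy groups.

The product is `COC(OC)[C@H:5]1[CH:7]=[N:9][NH:4][CH2:3]1`. Reading it against the reactants, C7-C5 forms and N4-C3 forms, so a ring of five atoms closes, with the dimethoxymethyl group on C5. C7-N9 drops to a double bond and C5-C3 drops to a single bond. At the transition state the reacting atoms form a ring of five atoms.

Three questions are open. How many stages does the path have? Where on it does the transition state lie? How far along are the two new bonds at that place, one against the other?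

To talk about how far a bond has come, a measure is needed: bond orders are Wiberg bond orders in the IAO basis. The heights along the path need a convention as well: energies are given in electronic energy at B3LYP-D3(BJ)/def2-SVP in the gas phase, unless something else is named, and a barrier is counted from the complex of the two partners.

On the number of stages, the calculation finds that the path runs in one stage.

Now the walk from the reactant end. The thing to look at on the climb is the pair of gaps, from C7 to C5 and from N4 to C3, and what each gap holds in bond order. In the computed path, at 26% of the stretch of the path in which the bonds change the electronic energy at B3LYP-D3(BJ)/def2-SVP in the gas phase is 10.4 kcal/mol above the complex of the two partners, with C7-C5 at 2.48 Å (bond order 0.14), N4-C3 at 2.49 Å (0.14).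

Where is the top? According to the calculation, the transition state comes at 37% of the stretch of the path in which the bonds change. Set against the whole course of the bond changes, judged by how far the bond changes have come, the transition state is early.

What of the two new bonds there, one carbon to carbon and one nitrogen to carbon? C7-C5 and N4-C3 are about equally far along at the transition state.

How high is the top? The path's own level gives a barrier in electronic energy above the complex of the two partners at B3LYP-D3(BJ)/def2-SVP in the gas phase that comes to 11.5 kcal/mol. A single-point energy on the same geometry yields a barrier in electronic energy above the complex of the two partners at ωB97M-V/def2-TZVP//B3LYP-D3(BJ)/def2-SVP in the gas phase that comes to 12.1 kcal/mol.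

Beyond the top, the same two distances remain the thing to watch, now on the product side, along with the energy relative to the starting complex. There, at 76% of the stretch of the path in which the bonds change the electronic energy at B3LYP-D3(BJ)/def2-SVP in the gas phase is 13.6 kcal/mol below the complex of the two partners, with C7-C5 at 1.83 Å (bond order 0.80), N4-C3 at 1.97 Å (0.73).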